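Which bonds have to be made and which broken in `c1ccc(CC[C:6]#[CH:9])cc1.C1CO[BH:3]O1>>c1ccc(CC[C:6](=[CH2:9])[B:3]2OCCO2)cc1`? C6-B3 and C9-H3 are the two bonds that form, and B3-H3 is the one that breaks.

As drawn, from left to right, this step is a hydroboration of an alkyne by a free monomeric borane, boron and hydrogen adding to one side over four centres.

What is the first molecule on the left? A phenyl group carries a chain of two methylene groups, and the methylene at the far end of that chain is bonded to C6. C6 is joined by a triple bond to C9, the end of the carbon chain, and C9 carries one hydrogen of its own.

What is its partner? It is a five-membered ring of one boron atom, two oxygen atoms and two methylene carbons. The boron atom is B3: it is bonded to both oxygen atoms, and the two methylene carbons link those oxygen atoms to each other. H3 is the third partner of B3.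

What stands on the right? There is one molecule, which holds every atom of the two on the left. C6 now has three partners: the methylene of the chain, C9 and B3. C6-C9 is a double bond here, where the left side has a triple bond. C9 has become a methylene end, bearing the former H3 beside the hydrogen it already had. At B3, C6 has taken the place of H3, and H3 passes from B3 to C9.

Both levels are run on one set of geometries, from B3LYP-D3(BJ)/def2-SVP; each reaction energy is taken between the separate, relaxed molecules of the two sides; all energies are electronic energies in the gas phase.

At B3LYP/def2-SVP this step's reaction energy is -44.9 kcal/mol; at B3LYP-D3(BJ)/def2-SVP it is -54.8 kcal/mol; the shift is -9.9 kcal/mol.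

Within the class, over 155 counted steps, the shift has its median at -5.3 kcal/mol; -7.7 kcal/mol to -4.1 kcal/mol holds eight of ten; this step, one of those counted, lies under that span.

With a further step of this class in hand, the class's rule gives that step's reaction energy at B3LYP-D3(BJ)/def2-SVP as the one at B3LYP/def2-SVP less 5.3 kcal/mol, with a margin of 2.4 kcal/mol (how far that span reaches from its median); that margin is on the change of level alone.

On this step: -44.9 kcal/mol less 5.3 kcal/mol gives -50.2 kcal/mol; the value computed at B3LYP-D3(BJ)/def2-SVP is -54.8 kcal/mol; the difference, 4.6 kcal/mol, is outside the margin; without the median shift the two values lie 9.9 kcal/mol apart.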